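In `C[C:1](C)=[N:7][C:6](N)=[C:3](C)C>>C[C:1]1(C)[N:7]=[C:6](N)[C:3]1(C)C`, which bonds have to be made and broken between C1, C3, C6 and N7, and what does a change of calculation do to the barrier of this step?

This step is classed by the bonds that change in it: a carbon-carbon bond forms, a carbon-nitrogen single bond becomes a double bond, a carbon-carbon double bond becomes a single bond and a carbon-nitrogen double bond becomes a single bond; the other members are steps that start from one molecule, taken from a public data set and computed anew, that share this pattern. The class takes in which changing bonds share an atom and leaves out all else in a structure; in size the members go up to 10 non-hydrogen atoms.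

C1-C3 is the one bond to be made, and it joins the two ends of the chain. C6-C3 drops to a single bond, C1-N7 drops to a single bond, and C6-N7 rises to a double bond. The reactant is one open-chain molecule: C1 is double-bonded to N7, N7 is single-bonded to C6, and C6 is double-bonded to C3. C1 carries two methyl groups, C3 carries two methyl groups as well, and C6 carries an amino group. N7 carries nothing beyond its bonds to C1 and C6. Neither C1 nor C3 bears a hydrogen. At the saddle point the reacting atoms C1, C3, C6 and N7 form a ring of four atoms. What is new in the product is a four-membered ring closed by C1-C3. C1 and C3 are now saturated ring carbons, each with its two methyl groups, and C6 joins N7 by a double bond and the amino nitrogen by a single bond.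

Gas phase, electronic energies, barriers from the minimum at the reactant end of the path; the geometries come from B3LYP-D3(BJ)/def2-SVP. From B3LYP-D3(BJ)/def2-SVP to ωB97M-V/def2-TZVP this step's barrier goes from 35.8 kcal/mol to 36.9 kcal/mol: by +1.1 kcal/mol. The class's own record, 289 steps computed alike: a median move of -0.8 kcal/mol, eight of ten from -3.4 kcal/mol to +0.7 kcal/mol: this step lies over the upper end of that span. A median move of -0.8 kcal/mol is less than the scatter around it: the allowance counts for more than the median; for a next step of this class computed alike, add the class's median to its barrier at B3LYP-D3(BJ)/def2-SVP and allow 2.6 kcal/mol either way for the barrier at ωB97M-V/def2-TZVP: in the class itself that held for eight of ten or more of the steps. This step's own barriers, 35.8 kcal/mol at B3LYP-D3(BJ)/def2-SVP and 36.9 kcal/mol at ωB97M-V/def2-TZVP, differ by 1.1 kcal/mol; with the median added the sum reads 35.0 kcal/mol and misses by 1.9 kcal/mol: within the allowance; for this one step adding the median widens the miss; the allowance is the greater distance from the median to an end of the span, so a step past the end nearer the median may still lie within it. This step is one of the 289 steps counted.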